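`c1cc([N+:7]#[C-:10])co1.C[c:5]1[n:3][n:11][c:8](C)[n:4][n:6]1`

I have to make two bonds, C10-C5 and C10-C8, in this reaction: `c1cc([N+:7]#[C-:10])co1.C[c:5]1[n:3][n:11][c:8](C)[n:4][n:6]1>>C[C@:5]12/[C:10](=[N:7]\c3ccoc3)[C@:8](C)([N:11]=[N:3]1)[N:4]=[N:6]2`. Both new bonds start at the same atom, C10. That atom is the terminal carbon of the isocyanide. It is bonded to N7 and to nothing else. C10 carries the formal negative charge and N7 the formal positive charge. N7 is bonded to a ring carbon of the furan.

As drawn, from left to right, this step is a [4+1] cycloaddition of an isocyanide to a 1,2,4,5-tetrazine.

The tetrazine is a six-membered ring with four nitrogens and two carbons. Those carbons are C5 and C8, and each carries a methyl group. I walk round the ring: C5, N3, N11, C8, N4, N6, and back to C5. So two nitrogens separate C5 from C8 on each route.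

Nothing breaks as drawn. Now I read the right-hand side. In the product C10 is bonded to C5, C8 and N7. C10-N7 is a triple bond on the left and a double bond on the right. N6-N4 and N11-N3 are double bonds in the product. C5-N6, C5-N3, N4-C8 and C8-N11 are single bonds there. C5 and C8 are now linked three ways: through C10, through N3 and N11, and through N6 and N4. That settles the structures. Next comes the path.

I fix my terms: the level is B3LYP-D3(BJ)/def2-SVP in the gas phase and the energies are given in electronic energy, unless something else is named; a barrier is counted from the complex of the two partners. Also, by bond order is meant the Wiberg bond order in the IAO basis.

I start from the reactant end and look at C10 with C5 and C8. At 1% of the stretch of the path in which the bonds change the electronic energy at B3LYP-D3(BJ)/def2-SVP in the gas phase is 9.5 kcal/mol above the complex of the two partners, with C10-C5 at 2.65 Å (bond order 0.05), C10-C8 at 2.64 Å (0.05).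

Now the top of the climb. Where does the transition state lie? The transition state comes at 48% of the stretch of the path in which the bonds change. How high is it? The climb comes out as a 22.4 kcal/mol barrier in electronic energy above the complex of the two partners at B3LYP-D3(BJ)/def2-SVP in the gas phase. Beside it stands a 23.8 kcal/mol barrier in electronic energy above the complex of the two partners at ωB97M-V/def2-TZVP//B3LYP-D3(BJ)/def2-SVP in the gas phase.

How far have the two forming bonds come at that saddle point? The two forming bonds have made 43% of their change in bond order at the transition state, on average: by that measure (under 40% early, over 60% late) it is central; where it lies on the way, in per cent of the stretch, is another measure. Which of C10-C8 and C10-C5 has come further there? C10-C8 and C10-C5 are about equally far along at the transition state.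

Back to C10, C5 and C8 at the next point I want. At 50% of the stretch of the path in which the bonds change the electronic energy at B3LYP-D3(BJ)/def2-SVP in the gas phase is 22.4 kcal/mol above the complex of the two partners, with C10-C5 at 2.04 Å (bond order 0.40), C10-C8 at 2.02 Å (0.41). The point at 50% of that stretch is not the path's end: its energy stands 21.1 kcal/mol above the minimum at the product end of the path. The calculation gives a reaction energy of 1.3 kcal/mol in electronic energy between the minima at the two ends of the path at B3LYP-D3(BJ)/def2-SVP in the gas phase.

Do C10-C5 and C10-C8 change together or one after the other? Along the path C10-C8 and C10-C5 change together. Along the path the bonds change in one stage. Where does each of the two reach half of its change? C10-C5 reaches half of its change at 52% of the stretch of the path in which the bonds change, and C10-C8 reaches half of its change at 51% of that stretch.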